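The bonds to be made and broken stand in the drawn reaction, `C/[CH:6]=[CH:5]/[CH:3]=[CH2:8].O=C[C:4](F)=[CH2:9]>>C[C@@H:6]1[CH:5]=[CH:3][CH2:8][C@:4](F)(C=O)[CH2:9]1`. C8-C4 and C6-C9 are the two new bonds, and each links an end of the chain C8, C3, C5, C6 to one carbon of the second molecule. C8-C3, C5-C6 and C4-C9 each drop to a single bond, while C3-C5 rises to a double bond. In the product, a six-membered ring runs through C4, C9, C6, C5, C3 and C8; C6 carries the methyl group, and C4 carries both the fluorine and the formyl group. The step drawn here, read from left to right, is a Diels-Alder reaction.

The saddle point of this step and the minima on both sides were optimised at B3LYP-D3(BJ)/def2-SVP, in the gas phase. That saddle point is endo, with the formyl group as the reference group, and s-cis, and its reacting atoms form a ring of six atoms. Every other level in this account is a single point on those structures. What does each of them do to the barrier, and in which direction? How high is the barrier at each level, and what is the reaction energy?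

For the energies that now enter, unless something else is named, barriers are counted from the separated molecules and given in electronic energy, in the gas phase, at B3LYP-D3(BJ)/def2-SVP. The basis set is varied to begin with, on those structures. With B3LYP-D3(BJ)/def2-SVP as the reference, B3LYP-D3(BJ)/6-31G(d)//B3LYP-D3(BJ)/def2-SVP moves the barrier, counted from the separated molecules, by no more than 0.3 kcal/mol, in electronic energy in the gas phase: the two values count as about the same. The second basis set brings a shift of its own: with B3LYP-D3(BJ)/def2-SVP as the reference, B3LYP-D3(BJ)/def2-TZVP//B3LYP-D3(BJ)/def2-SVP gives a barrier, counted from the separated molecules, that is 3.5 kcal/mol higher, in electronic energy in the gas phase. Turning to the functional, with B3LYP-D3(BJ)/def2-SVP as the reference, PBE0-D3(BJ)/def2-SVP//B3LYP-D3(BJ)/def2-SVP gives a barrier, counted from the separated molecules, that is 1.8 kcal/mol lower, in electronic energy in the gas phase.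

With the shifts told, the barriers themselves can stand in the same order. The reference calculation on the optimised structures comes to a 10.3 kcal/mol barrier above the separated molecules, in electronic energy at B3LYP-D3(BJ)/def2-SVP in the gas phase. The two other basis sets give a 10.0 kcal/mol barrier above the separated molecules, in electronic energy at B3LYP-D3(BJ)/6-31G(d)//B3LYP-D3(BJ)/def2-SVP in the gas phase and a 13.8 kcal/mol barrier above the separated molecules, in electronic energy at B3LYP-D3(BJ)/def2-TZVP//B3LYP-D3(BJ)/def2-SVP in the gas phase. The change of functional gives an 8.5 kcal/mol barrier above the separated molecules, in electronic energy at PBE0-D3(BJ)/def2-SVP//B3LYP-D3(BJ)/def2-SVP in the gas phase.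

Now the reaction energies, in that order. The reference calculation assigns the step a -44.9 kcal/mol reaction energy between the separate, relaxed molecules of the two sides, in electronic energy at B3LYP-D3(BJ)/def2-SVP in the gas phase. Single points with the two other basis sets give a -45.0 kcal/mol reaction energy between the separate, relaxed molecules of the two sides, in electronic energy at B3LYP-D3(BJ)/6-31G(d)//B3LYP-D3(BJ)/def2-SVP in the gas phase and a -38.4 kcal/mol reaction energy between the separate, relaxed molecules of the two sides, in electronic energy at B3LYP-D3(BJ)/def2-TZVP//B3LYP-D3(BJ)/def2-SVP in the gas phase. The change of functional gives a -54.5 kcal/mol reaction energy between the separate, relaxed molecules of the two sides, in electronic energy at PBE0-D3(BJ)/def2-SVP//B3LYP-D3(BJ)/def2-SVP in the gas phase. Outside that comparison, ωB97M-V/def2-TZVP, which benchmarks usually find more accurate, gives this step a barrier of 17.4 kcal/mol and a reaction energy of -48.0 kcal/mol on the same geometries.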